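Question: how far does the computed barrier of this step differ from one level of theory to the next?

Two bonds have to change in `CC[N:1](/[CH:5]=[N:2]/C1CC1)[C:9](C)=O>>CC/[N:1]=[CH:5]/[N:2](C1CC1)[C:9](C)=O`: C9-N2 forms and C9-N1 breaks. Read the two sides of the arrow atom by atom. On the left, N1 carries the ethyl group, the acyl carbon C9 and C5, while N2 carries the cyclopropyl ring and is joined to C5 by the double bond. On the right, N2 holds the cyclopropyl ring, C5 and C9, and N1 is left with the ethyl group and C5. C5 stays bonded to both nitrogens and keeps its hydrogen. C9 keeps its methyl group and its oxygen. N1-C5 rises to a double bond and C5-N2 drops to a single bond. As drawn, from left to right, this step is a 1,3-shift of an acyl group between the two nitrogens of an amidine.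

The saddle point between these two structures and the minima on both sides were optimised at B3LYP-D3(BJ)/def2-SVP, and every other level is a single point on those geometries. Two things are open. What does going from that level to each of the others do to the barrier? And what barrier and what reaction energy does each level give? What follows is electronic energy at B3LYP-D3(BJ)/def2-SVP in the gas phase, with each barrier counted from the reactant at its lowest located minimum, wherever nothing else is named.

Take the shifts first, one functional after another. For the opening single point, set against B3LYP-D3(BJ)/def2-SVP, B3LYP/6-31G(d)//B3LYP-D3(BJ)/def2-SVP moves the barrier, counted from the reactant at its lowest located minimum, by 0.7 kcal/mol: the two values count as about the same; both barriers are in electronic energy in the gas phase. The second single point differs from the geometry's level in its basis set alone: set against B3LYP-D3(BJ)/def2-SVP, B3LYP-D3(BJ)/def2-TZVP//B3LYP-D3(BJ)/def2-SVP moves the barrier, counted from the reactant at its lowest located minimum, by 0.2 kcal/mol: the two values count as about the same; both barriers are in electronic energy in the gas phase. A different functional enters with the third single point: set against B3LYP-D3(BJ)/def2-SVP, M06-2X/6-311+G(d,p)//B3LYP-D3(BJ)/def2-SVP raises the barrier, counted from the reactant at its lowest located minimum, by 2.1 kcal/mol; both barriers are in electronic energy in the gas phase. The fourth uses that functional with another basis set: set against B3LYP-D3(BJ)/def2-SVP, M06-2X/6-31G(d)//B3LYP-D3(BJ)/def2-SVP raises the barrier, counted from the reactant at its lowest located minimum, by 3.1 kcal/mol; both barriers are in electronic energy in the gas phase. The fifth brings in a third functional on the basis set of the geometry's level: set against B3LYP-D3(BJ)/def2-SVP, ωB97X-D/def2-SVP//B3LYP-D3(BJ)/def2-SVP moves the barrier, counted from the reactant at its lowest located minimum, by 0.1 kcal/mol: the two values count as about the same; both barriers are in electronic energy in the gas phase.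

Now the barriers themselves, in the same order of levels. In the calculation, on the geometries optimised at B3LYP-D3(BJ)/def2-SVP, the saddle point's and those of the minima on both sides, the barrier in electronic energy above the reactant at its lowest located minimum in the gas phase comes to 42.8 kcal/mol at B3LYP-D3(BJ)/def2-SVP, 43.5 kcal/mol at B3LYP/6-31G(d), 42.6 kcal/mol at B3LYP-D3(BJ)/def2-TZVP, 44.9 kcal/mol at M06-2X/6-311+G(d,p), 45.9 kcal/mol at M06-2X/6-31G(d) and 42.9 kcal/mol at ωB97X-D/def2-SVP.

The last open point is the reaction energy, taken level by level in that order. For the step as drawn, the calculation arrives at a reaction energy that comes to 4.6 kcal/mol between the reactant and the product, each at its lowest located minimum, in electronic energy at B3LYP-D3(BJ)/def2-SVP in the gas phase. The first single point delivers a reaction energy that comes to 4.6 kcal/mol between the reactant and the product, each at its lowest located minimum, in electronic energy at B3LYP/6-31G(d)//B3LYP-D3(BJ)/def2-SVP in the gas phase. From the second comes a reaction energy that comes to 4.1 kcal/mol between the reactant and the product, each at its lowest located minimum, in electronic energy at B3LYP-D3(BJ)/def2-TZVP//B3LYP-D3(BJ)/def2-SVP in the gas phase. The third yields a reaction energy that comes to 3.7 kcal/mol between the reactant and the product, each at its lowest located minimum, in electronic energy at M06-2X/6-311+G(d,p)//B3LYP-D3(BJ)/def2-SVP in the gas phase. The fourth returns a reaction energy that comes to 3.6 kcal/mol between the reactant and the product, each at its lowest located minimum, in electronic energy at M06-2X/6-31G(d)//B3LYP-D3(BJ)/def2-SVP in the gas phase. The fifth closes the series with a reaction energy that comes to 4.2 kcal/mol between the reactant and the product, each at its lowest located minimum, in electronic energy at ωB97X-D/def2-SVP//B3LYP-D3(BJ)/def2-SVP in the gas phase.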